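The forecaster reasoned at once that a dipole would meet a triple bond here. We put the step on the board as drawn: `[CH2:2]=[N+:9]=[N-:3].CCC[C:6]#[C:4]C>>CCC[C:6]1=[C:4](C)[CH2:2][N:9]=[N:3]1`. The step drawn here, read from left to right, is a 1,3-dipolar cycloaddition of a diazo compound to an alkyne. Partner A is `[CH2:2]=[N+:9]=[N-:3]`, which bears C2, N3 and N9, and partner B is `C[C:4]#[C:6]CCC`, which bears C4 and C6.

Let us read the drawing slowly before we reason from it. In partner A, C2 carries two hydrogens and is joined to N9, and N9 is joined to the terminal N3. N9 bears the positive formal charge and N3 the negative one. In partner B, C4 carries a methyl group, C6 carries a propyl group, and a triple bond joins the two. Two bonds form, C2-C4 and N3-C6, and they close a five-membered ring of C2, N9, N3, C6 and C4. C2-N9 drops to a single bond, and C4-C6 goes from the triple bond of the reactant to the double bond of the product.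

Now we walk through what the forecaster made of this drawing. The forecaster reasoned that C2 would be the nucleophilic end of the dipole and would lead the attack. It expected C2-C4 to be the shorter of the two forming bonds at the transition state. The forecaster reasoned that the propyl group on C6 would add to that difference. It reasoned that neither alkyl group would activate the alkyne. It expected an unreactive alkyne and a barrier somewhat above that of an unsubstituted alkyne. The forecaster expected the product to lie far below the separated reactants. It reasoned that the transition state should therefore come early, with both forming bonds still long.

Now we turn to the calculation. The path has a single stage, and we go straight to its saddle point. We take the carbon-carbon contact to begin with, where the optimised structure has C2-C4 measuring 2.25 Å at the transition state. The forecast of 2.25 Å for C2-C4 came out exactly right, which counts as a hit. The carbon-nitrogen contact shows N3-C6 measuring 2.34 Å. The forecast of 2.40 Å for N3-C6 came out 0.06 Å too long, which counts as a hit. To give these two lengths a scale, we go to the closed ring, which has C2-C4 measuring 1.49 Å at the product end of the path and N3-C6 measuring 1.44 Å.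

Bond orders give us a second yardstick. Here charges are IAO charges and bond orders are Wiberg bond orders in the IAO basis, at B3LYP-D3(BJ)/def2-SVP. At the saddle point we read C2-C4 with a bond order of 0.31 at the transition state and N3-C6 with a bond order of 0.24. Among the bonds that the partners bring with them, we note C2-N9 with a bond order of 1.32, C4-C6 with a bond order of 2.50 and N9-N3 with a bond order of 2.29. Now we ask how far the two new bonds have come. C2-C4 has made 30% of its change in bond order, and N3-C6 has made 22% of its change in bond order. On average the two forming bonds stand at 26% of their change in bond order. Where on the path does this put the saddle point? The blind forecast that the transition state would be early holds: the transition state is early.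

That leaves the question of energy, and we agree on our convention before we write one down: unless the sentence names something else, read every energy as electronic energy at ωB97M-V/def2-TZVP on geometries from B3LYP-D3(BJ)/def2-SVP in the gas phase and every barrier as measured from the separated molecules. Between the two ends of the path we have a reaction energy that comes to -56.3 kcal/mol between the separate, relaxed molecules of the two sides, in electronic energy at ωB97M-V/def2-TZVP//B3LYP-D3(BJ)/def2-SVP in the gas phase. Now the climb itself. We split it into what it costs to reshape the molecules and what they get back from each other. The electronic distortion energy of partner B at B3LYP-D3(BJ)/def2-SVP in the gas phase, 10.9 kcal/mol, is smaller than that of partner A, 17.6 kcal/mol. Once reshaped, the two meet with an electronic interaction energy of -12.1 kcal/mol between the two distorted partners at the transition state at B3LYP-D3(BJ)/def2-SVP in the gas phase. The 17.6 kcal/mol of electronic energy to distort partner A, the 10.9 kcal/mol of electronic energy to distort partner B and the electronic interaction energy of -12.1 kcal/mol between them add up to the barrier of 16.4 kcal/mol in electronic energy above the separated molecules at B3LYP-D3(BJ)/def2-SVP in the gas phase. The height we carry away from the board is a 19.7 kcal/mol barrier above the separated molecules, in electronic energy at ωB97M-V/def2-TZVP//B3LYP-D3(BJ)/def2-SVP in the gas phase. The blind forecast of 18.0 kcal/mol for the barrier in electronic energy above the separated molecules at ωB97M-V/def2-TZVP//B3LYP-D3(BJ)/def2-SVP in the gas phase came out 1.7 kcal/mol too low, which counts as a hit.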